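Let me look at what is drawn. `CC(=O)/[CH:8]=[N+:7](/C)[O-:9]` is the dipole. C8 carries an acetyl group and a hydrogen. N7 is the middle atom, carries a methyl group and holds the positive charge. O9 holds the negative charge. `COC[CH:6]=[CH2:5]` is the alkene. C6 carries the methoxymethyl group. C5 is a methylene end.

The ends of the dipole are C8 and O9. The ends of the alkene are C6 and C5. I can pair them in two ways, and each way closes a ring of five atoms.

One way is `CC(=O)/[CH:8]=[N+:7](/C)[O-:9].COC[CH:6]=[CH2:5]>>COC[C@H:6]1[C@@H:8](C(C)=O)[N:7](C)[O:9][CH2:5]1`. C8-C6 forms and O9-C5 forms. C8-N7 drops to a single bond, and C6-C5 drops to a single bond. The substituted carbon ends up bonded to carbon.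

The other way is `CC(=O)/[CH:8]=[N+:7](/C)[O-:9].COC[CH:6]=[CH2:5]>>COC[C@@H:6]1[O:9][N:7](C)[C@H:8](C(C)=O)[CH2:5]1`. C8-C5 forms and O9-C6 forms. C8-N7 drops to a single bond, and C5-C6 drops to a single bond. The substituted carbon ends up bonded to oxygen.

Each way goes under two names. Endo means that the methoxymethyl group on the alkene points to the side of the dipole's middle atom. Exo means that it points away from it. The two products of one way differ at C6. For carbon at carbon they are `COC[C@@H]1CON(C)[C@@H]1C(C)=O` and `COC[C@H]1CON(C)[C@@H]1C(C)=O`. For carbon at oxygen they are `COC[C@@H]1C[C@@H](C(C)=O)N(C)O1` and `COC[C@H]1C[C@@H](C(C)=O)N(C)O1`. That makes four paths.

What is open? How long are the new bonds at each transition state? How far have they come? How high is each barrier? Is one new bond ahead of its partner?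

I fix my terms. By bond order is meant the Wiberg bond order in the IAO basis, at B3LYP-D3(BJ)/def2-SVP.

I take the exo substituted carbon at carbon path. The optimised structure has 2.23 Å for C8-C6 and 2.03 Å for O9-C5 at the transition state of the exo substituted carbon at carbon path. On average the two forming bonds stand at 40% of their change in bond order. Now I need an energy. What follows is electronic energy at ωB97M-V/def2-TZVP on geometries from B3LYP-D3(BJ)/def2-SVP in the gas phase, with each barrier counted from the separated molecules, wherever nothing else is named. The calculation finds a barrier of 12.0 kcal/mol in electronic energy above the separated molecules at ωB97M-V/def2-TZVP//B3LYP-D3(BJ)/def2-SVP in the gas phase on the exo substituted carbon at carbon path.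

I turn to the endo substituted carbon at oxygen path. Here I get 2.16 Å for C8-C5 and 2.08 Å for O9-C6 at the transition state of the endo substituted carbon at oxygen path. On average the two forming bonds stand at 39% of their change in bond order. This path has a barrier of 12.8 kcal/mol in electronic energy above the separated molecules at ωB97M-V/def2-TZVP//B3LYP-D3(BJ)/def2-SVP in the gas phase on the endo substituted carbon at oxygen path.

I move on to the exo substituted carbon at oxygen path. Its saddle point shows 2.17 Å for C8-C5 and 2.09 Å for O9-C6 at the transition state of the exo substituted carbon at oxygen path. On average the two forming bonds stand at 39% of their change in bond order. The path comes to a barrier of 11.8 kcal/mol in electronic energy above the separated molecules at ωB97M-V/def2-TZVP//B3LYP-D3(BJ)/def2-SVP in the gas phase on the exo substituted carbon at oxygen path.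

I end the round with the endo substituted carbon at carbon path. In the computed structure I find 2.16 Å for C8-C6 and 2.03 Å for O9-C5 at the transition state of the endo substituted carbon at carbon path. On average the two forming bonds stand at 41% of their change in bond order. This one shows a barrier of 11.7 kcal/mol in electronic energy above the separated molecules at ωB97M-V/def2-TZVP//B3LYP-D3(BJ)/def2-SVP in the gas phase on the endo substituted carbon at carbon path.

Now the barriers side by side. The barrier in electronic energy above the separated molecules at ωB97M-V/def2-TZVP//B3LYP-D3(BJ)/def2-SVP in the gas phase of the endo substituted carbon at carbon path and that of the exo substituted carbon at oxygen path lie 0.1 kcal/mol apart, which counts as about the same. The endo substituted carbon at carbon path and the exo substituted carbon at oxygen path lie too close to name a winner. The series spans a range of 1.1 kcal/mol between the lowest and the highest value of the barrier in electronic energy above the separated molecules at ωB97M-V/def2-TZVP//B3LYP-D3(BJ)/def2-SVP in the gas phase in the series.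

What sets the transition states apart? I ask about the new bonds again. Does either one run ahead at any saddle point?

At the transition state of the exo substituted carbon at carbon path, O9-C5 and C8-C6 are about equally far along, with a synchronicity of 0.96 at the transition state of the exo substituted carbon at carbon path. C8-C5 and O9-C6 are about equally far along at the transition state of the endo substituted carbon at oxygen path, with a synchronicity of 0.98 at the transition state of the endo substituted carbon at oxygen path. At the transition state of the exo substituted carbon at oxygen path, C8-C5 and O9-C6 are about equally far along, with a synchronicity of 0.98 at the transition state of the exo substituted carbon at oxygen path. At the transition state of the endo substituted carbon at carbon path, O9-C5 and C8-C6 are about equally far along, with a synchronicity of 0.98 at the transition state of the endo substituted carbon at carbon path.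

Where on its path does each transition state stand? The transition state of the exo substituted carbon at carbon path is central, and the transition state of the endo substituted carbon at carbon path is central. The transition state of the endo substituted carbon at oxygen path is early, and the transition state of the exo substituted carbon at oxygen path is early.

What about the product side, the relaxed rings? In rising order of the reaction energy in electronic energy between the separate, relaxed molecules of the two sides at ωB97M-V/def2-TZVP//B3LYP-D3(BJ)/def2-SVP in the gas phase: the exo substituted carbon at oxygen path, -37.0 kcal/mol, and the endo substituted carbon at oxygen path, -36.3 kcal/mol, about the same; the endo substituted carbon at carbon path, -35.0 kcal/mol, and the exo substituted carbon at carbon path, -34.7 kcal/mol, about the same.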